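`C[B:1](C)[CH2:9]/[CH:7]=[CH:3]\c1cccc(F)c1`

B1-C3 has to be made and B1-C9 has to be broken in the reaction `C[B:1](C)[CH2:9]/[CH:7]=[CH:3]\c1cccc(F)c1>>C[B:1](C)[C@@H:3](c1cccc(F)c1)[CH:7]=[CH2:9]`. The step drawn here, read from left to right, is a 1,3-borotropic shift of an allylboron compound. In the reactant `C[B:1](C)[CH2:9]/[CH:7]=[CH:3]\c1cccc(F)c1`, B1 is a boron atom with three carbon neighbours: two methyl groups and the methylene carbon C9. Neither methyl group has a bond that changes in this step. From C9 the chain runs to C7, and C7 is joined to C3 by the double bond of the allyl unit. C9 carries two hydrogens, and C7 and C3 carry one hydrogen each. C3 also bears a phenyl ring with a fluorine atom meta to the point of attachment. As drawn, the double bond has C9 and that ring cis to each other. C3 is the reacting carbon that bears the aryl ring, and C9 is the reacting carbon that bears none. The boron atom passes from the end of the allyl unit without the ring to the end with the ring. Two bonds to boron are involved, one forming and one breaking, and the two carbon-carbon bonds of the chain change their orders: C9-C7 rises to a double bond, and C7-C3 drops to a single bond. No ring forms or opens, and the fluorophenyl ring keeps all its bonds. In the product `[CH2:9]=[CH:7][C@@H:3]([B:1](C)C)c1cccc(F)c1`, the new bond joins B1 to C3, which now bears B1, the aryl ring, C7 and one hydrogen and is a stereocentre, drawn as one enantiomer, and C9 is the methylene end of a vinyl group. On geometries from B3LYP-D3(BJ)/def2-SVP throughout: electronic energies in the gas phase, with barriers from the reactant at its lowest located minimum. 18.9 kcal/mol at B3LYP/def2-SVP, 16.9 kcal/mol at B3LYP-D3(BJ)/def2-SVP: this step's barrier moves by -2.0 kcal/mol between the two. Of its class 131 steps are computed alike: for them that move has a median of -2.2 kcal/mol, and eight of ten lie between -3.0 kcal/mol and -1.4 kcal/mol: this step lies inside that span. In eight of ten or more of these steps the class's median, added to the barrier at B3LYP/def2-SVP, gave the barrier at B3LYP-D3(BJ)/def2-SVP to within 0.8 kcal/mol: on a next step of the class computed alike allow for that much. On this step itself 18.9 kcal/mol with the median added gives 16.7 kcal/mol, 0.2 kcal/mol from the 16.9 kcal/mol at B3LYP-D3(BJ)/def2-SVP: within that allowance; without the median added the miss is 2.0 kcal/mol; this step is itself among the 131 steps counted.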